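In the three-atom reactant `[CH:7]#[N+:6][NH-:2]`, C7 and N2 each carry one hydrogen, N6 stands between them with the positive formal charge, and N2 bears the negative one. In the alkene `C[C:3](CC#N)=[CH2:1]`, C1 is a bare methylene end, whereas C3 bears a methyl group and a cyanomethyl group. The product drawn is `C[C@:3]1(CC#N)[NH:2][N:6]=[CH:7][CH2:1]1`. The step drawn here, read from left to right, is a 1,3-dipolar cycloaddition of a nitrile imine to an alkene. Two bonds form, C7-C1 and N2-C3; C1-C3 drops to a single bond, C7-N6 drops from a triple to a double bond, and the product holds a five-membered ring.

The forecaster reasoned that a dipole unsubstituted at both ends would be very reactive. It reasoned that the main cost would lie in bending the linear dipole and pyramidalizing the alkene carbons. The forecaster argued that forming a bond to a carbon turning quaternary would add some cost. The forecaster reasoned that trading two pi bonds for two sigma bonds and consuming the unstable dipole would make the step exothermic. It thought that substitution at the new quaternary carbon would trim that exothermicity.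

The level is ωB97M-V/def2-TZVP//B3LYP-D3(BJ)/def2-SVP in the gas phase, the energies are given in electronic energy and a barrier is counted from the separated molecules, unless something else is named. For the height of the saddle point, the calculation finds a barrier of 7.8 kcal/mol in electronic energy above the separated molecules at ωB97M-V/def2-TZVP//B3LYP-D3(BJ)/def2-SVP in the gas phase. The blind forecast of 11.0 kcal/mol for the barrier in electronic energy above the separated molecules at ωB97M-V/def2-TZVP//B3LYP-D3(BJ)/def2-SVP in the gas phase turned out 3.2 kcal/mol too high. The same saddle point also carries a barrier of 12.1 kcal/mol in electronic energy above the complex of the two partners at ωB97M-V/def2-TZVP//B3LYP-D3(BJ)/def2-SVP in the gas phase.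

The next question concerns the method applied to fixed structures. Keeping the structures of the saddle point and of the minima on both sides as B3LYP-D3(BJ)/def2-SVP gave them, the barrier in electronic energy above the separated molecules in the gas phase is 4.1 kcal/mol at B3LYP-D3(BJ)/def2-SVP, 6.6 kcal/mol at B3LYP-D3(BJ)/def2-TZVP, 6.6 kcal/mol at M06-2X/6-311+G(d,p), 6.8 kcal/mol at ωB97X-D/def2-SVP and 7.8 kcal/mol at ωB97M-V/def2-TZVP. Taking the geometry's own level as the reference, from B3LYP-D3(BJ)/def2-SVP to B3LYP-D3(BJ)/def2-TZVP//B3LYP-D3(BJ)/def2-SVP the barrier, counted from the separated molecules, rises by 2.5 kcal/mol; both barriers are in electronic energy in the gas phase. With that reference kept, from B3LYP-D3(BJ)/def2-SVP to M06-2X/6-311+G(d,p)//B3LYP-D3(BJ)/def2-SVP the barrier, counted from the separated molecules, rises by 2.5 kcal/mol; both barriers are in electronic energy in the gas phase. A third pairing completes the set: from B3LYP-D3(BJ)/def2-SVP to ωB97X-D/def2-SVP//B3LYP-D3(BJ)/def2-SVP the barrier, counted from the separated molecules, rises by 2.7 kcal/mol; both barriers are in electronic energy in the gas phase.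

Continuum media come last. At B3LYP-D3(BJ)/def2-SVP, in electronic energy, a conductor-like polarizable continuum model of acetonitrile in place of the gas phase raises the barrier, counted from the separated molecules, by 2.8 kcal/mol. A second model of that solvent gives this entry: at B3LYP-D3(BJ)/def2-SVP, in electronic energy, the SMD (solvation model based on density) continuum model of acetonitrile in place of the gas phase raises the barrier, counted from the separated molecules, by 2.0 kcal/mol. Turning to the other solvent, at B3LYP-D3(BJ)/def2-SVP, in electronic energy, a conductor-like polarizable continuum model of toluene in place of the gas phase raises the barrier, counted from the separated molecules, by 1.5 kcal/mol. Its second model closes the series: at B3LYP-D3(BJ)/def2-SVP, in electronic energy, the SMD (solvation model based on density) continuum model of toluene in place of the gas phase moves the barrier, counted from the separated molecules, by 0.5 kcal/mol: the two values count as about the same.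

The step ends with a -58.4 kcal/mol reaction energy in electronic energy between the minima at the two ends of the path at B3LYP-D3(BJ)/def2-SVP in the gas phase. It also has a -65.1 kcal/mol reaction energy in electronic energy between the minima at the two ends of the path at ωB97M-V/def2-TZVP//B3LYP-D3(BJ)/def2-SVP in the gas phase. The same step shows a -69.5 kcal/mol reaction energy in electronic energy between the separate, relaxed molecules of the two sides at ωB97M-V/def2-TZVP//B3LYP-D3(BJ)/def2-SVP in the gas phase. The blind forecast of -55.0 kcal/mol for the reaction energy in electronic energy between the separate, relaxed molecules of the two sides at ωB97M-V/def2-TZVP//B3LYP-D3(BJ)/def2-SVP in the gas phase turned out 14.5 kcal/mol too high.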